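Start with what the drawing shows. In `O=C(O)[N+:8]([O-:3])=[CH2:4]` the nitrogen N8 carries a formal positive charge and three neighbours: the oxide oxygen O3 with its formal negative charge, the methylene carbon C4 by a double bond, and the carbon of a carboxylic acid group. C4 bears only its two hydrogens. O3 has N8 as its sole neighbour. In `O=C(O)[N:8]1[O:3][CH2:4]1` the formal charges are gone and N8, O3 and C4 make up a three-membered ring, with the carboxylic acid group still on N8.

Which bonds must change to get from one drawing to the other? C4-O3 forms. C4-N8 drops to a single bond. At the saddle point the reacting atoms form a ring of three atoms, and no atom outside N8, O3 and C4 takes part.

What has to be known next is the height of the climb, and a sceptic asks at once: a height by which convention? For the energies, what follows is electronic energy at B3LYP-D3(BJ)/def2-SVP in the gas phase wherever nothing else is named, with each barrier counted from the minimum at the reactant end of the path. The saddle point and the minima on both sides were optimised at that level, and each further level is a single point on those structures.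

How far does the barrier of this one step depend on the level that evaluates it? Take away the dispersion correction and keep everything else: set against B3LYP-D3(BJ)/def2-SVP, B3LYP/def2-SVP//B3LYP-D3(BJ)/def2-SVP moves the barrier, counted from the minimum at the reactant end of the path, by 0.1 kcal/mol, which counts as about the same, both in electronic energy in the gas phase. What does the change to the other level do? Here, set against B3LYP-D3(BJ)/def2-SVP, ωB97M-V/def2-TZVP//B3LYP-D3(BJ)/def2-SVP lowers the barrier, counted from the minimum at the reactant end of the path, by 2.1 kcal/mol, both in electronic energy in the gas phase.

Shifts alone leave the absolute heights open. How high is the climb at each level, in the same order? According to the calculation, the barrier in electronic energy above the minimum at the reactant end of the path in the gas phase, always with the saddle point and the minima on both sides as optimised at B3LYP-D3(BJ)/def2-SVP, comes to 45.7 kcal/mol at B3LYP-D3(BJ)/def2-SVP, 45.6 kcal/mol at B3LYP/def2-SVP and 43.6 kcal/mol at ωB97M-V/def2-TZVP.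

One question remains: where does the closed ring stand against the open form? At the level of the geometries the calculation gives a reaction energy of 8.1 kcal/mol in electronic energy between the minima at the two ends of the path at B3LYP-D3(BJ)/def2-SVP in the gas phase. The single point that leaves out the dispersion correction yields a reaction energy of 7.6 kcal/mol in electronic energy between the minima at the two ends of the path at B3LYP/def2-SVP//B3LYP-D3(BJ)/def2-SVP in the gas phase. The remaining single point comes to a reaction energy of 1.3 kcal/mol in electronic energy between the minima at the two ends of the path at ωB97M-V/def2-TZVP//B3LYP-D3(BJ)/def2-SVP in the gas phase.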